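Read the two drawings side by side. One partner is the same in both reactions, `C/[N:3]=[N+:9](\C)[N-:2]C(=O)C(F)(F)F`: a chain of three nitrogens with a methyl group on N3, a methyl group on the central N9 and a trifluoroacetyl group on N2. N2 carries the formal negative charge and N9 the formal positive charge. The other partner is a terminal alkyne, `[CH:6]#[C:1]c1cccnc1` in one reaction and `[CH:6]#[C:1]C(C)C` in the other. Its end carbon C6 carries a hydrogen, and its inner carbon C1 carries the group that varies: a 3-pyridyl ring in one member, an isopropyl group in the other. N3-C6 forms, N2-C1 forms, and the product holds a five-membered ring. The change sits on C1, an atom that gains a bond, and the nitrogen arriving there is the one with the trifluoroacetyl group.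

From the structures the forecaster reasoned that the flat pyridyl ring would conjugate with the triple bond and would spread out any partial charge on C1. The forecaster argued that the electron-poor ring should also suit the anionic end of the chain at N2. The forecaster assumed that the saturated isopropyl group would offer no such conjugation. Its branching right at C1 was thought to get in the way of the approaching nitrogen. The forecaster concluded that the 3-pyridyl member would have the lower barrier, and it expected a gap of definite size between the two.

Barriers are counted from the separated molecules; unless something else is named they are given in electronic energy, in the gas phase, at ωB97M-V/def2-TZVP//B3LYP-D3(BJ)/def2-SVP. On the direction, the blind forecast that the 3-pyridyl member would have the lower barrier does not hold: the barrier in electronic energy above the separated molecules at ωB97M-V/def2-TZVP//B3LYP-D3(BJ)/def2-SVP in the gas phase for the 3-pyridyl member, 12.8 kcal/mol, is higher than that for the isopropyl member, 11.3 kcal/mol. As for the size of the gap, the blind forecast of 2.5 kcal/mol for the gap by which the 3-pyridyl member would lie below the other, both barriers taken in electronic energy above the separated molecules at ωB97M-V/def2-TZVP//B3LYP-D3(BJ)/def2-SVP in the gas phase, came out 4.0 kcal/mol too large. Side by side, the barrier in electronic energy above the separated molecules at ωB97M-V/def2-TZVP//B3LYP-D3(BJ)/def2-SVP in the gas phase of the 3-pyridyl member lies 1.5 kcal/mol above that of the isopropyl member.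

Now the transition states of the two members. By bond order is meant the Wiberg bond order in the IAO basis, by charge the IAO charge, at B3LYP-D3(BJ)/def2-SVP. The transition state is early in both members. The bonds to ask about are N2-C1, on the carbon with the group, and then N3-C6, at the end of the alkyne. The two members are about the same in the share of its change in bond order that N3-C6 has made, the share of its change in bond order that N2-C1 has made, the charge on N3 and the charge on N2, all at the transition state.

The alkyne carbons themselves come next. At the carbon that holds the group, the charge on C1 at the transition state of the isopropyl member, 0.01 e, is more positive than that at the transition state of the 3-pyridyl member, -0.02 e. At the end carbon, the charge on C6 at the transition state of the isopropyl member, -0.23 e, is more negative than that at the transition state of the 3-pyridyl member, -0.19 e.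

The step closes the ring, and for where it ends, the reaction energy in electronic energy between the separate, relaxed molecules of the two sides at ωB97M-V/def2-TZVP//B3LYP-D3(BJ)/def2-SVP in the gas phase for the isopropyl member, -63.3 kcal/mol, is lower than that for the 3-pyridyl member, -61.2 kcal/mol. A second pair of barriers closes the comparison: the barrier in electronic energy above the separated molecules at B3LYP-D3(BJ)/def2-SVP in the gas phase for the isopropyl member, 4.4 kcal/mol, and that for the 3-pyridyl member, 4.9 kcal/mol, are about the same.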